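`C/[N+:5]([O-:2])=[N:6]/c1ccccc1.C[C:3]#[C:8]C`

Five atoms make up the ring in which the bonds change: O2, N5, N6, C3 and C8. Before trusting anything about that ring, what can be read off the drawings alone? One molecule, `C/[N+:5]([O-:2])=[N:6]/c1ccccc1`, has N5 joined to O2, to a methyl group and, by a double bond, to N6. N5 carries a formal positive charge, O2 a formal negative charge, and N6 bears the phenyl group. The other molecule, `C[C:3]#[C:8]C`, has a triple bond between C3 and C8, with a methyl group on each of these two carbons. In the product, `C[N:5]1[O:2][C:8](C)=[C:3](C)[N:6]1c1ccccc1`, the five atoms stand in a closed ring. Two bonds form, N6-C3 and O2-C8. N6-N5 drops to a single bond, and C3-C8 is drawn as a double bond in the ring.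

The drawings end there. They give the two ends of the reaction and leave the whole course between them open. Any talk of the course of a bond needs a definition, and here by bond order is meant the Wiberg bond order in the IAO basis.

What has to be known, then? Where on the path does the transition state lie? Do N6-C3 and O2-C8 change together, or one after the other? How many stages does the path have? And how high is the barrier? A sceptic wants each of these answered by a number, and a number is worth nothing until its terms are fixed: energies are given in electronic energy at B3LYP-D3(BJ)/def2-SVP in the gas phase, unless something else is named, and a barrier is counted from the complex of the two partners.

Begin at the reactant end of the stretch, and look at the two pairs of atoms that the new bonds will join. 3% into the stretch of the path in which the bonds change, the electronic energy at B3LYP-D3(BJ)/def2-SVP in the gas phase stands at 15.3 kcal/mol above the complex of the two partners; N6-C3 is 2.58 Å long (bond order 0.05), O2-C8 is 2.38 Å long (0.07).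

The same two pairs of atoms are what to look at next, with the energy beside them. 49% into that stretch the energy stands at 29.6 kcal/mol; N6-C3 is 2.11 Å long (bond order 0.40), O2-C8 is 1.90 Å long (0.46).

Where, then, is the saddle point itself? In the calculation, the transition state comes at 45% of the stretch of the path in which the bonds change, and judged by how far the bond changes have come, the transition state is early.

Now the question of sequence, put to the two new bonds at that saddle point. O2-C8 and N6-C3 are about equally far along at the transition state. Each bond can also be asked separately for its own midpoint: N6-C3 reaches half of its change at 56% of the stretch of the path in which the bonds change, and O2-C8 reaches half of its change at 52% of that stretch.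

Is there any stop on the way from one end to the other? The path has a single stage.

The height is the last thing to ask for. The path's own barrier comes out as a 29.8 kcal/mol barrier in electronic energy above the complex of the two partners at B3LYP-D3(BJ)/def2-SVP in the gas phase. Right beside it stands a 32.3 kcal/mol barrier in electronic energy above the complex of the two partners at ωB97M-V/def2-TZVP//B3LYP-D3(BJ)/def2-SVP in the gas phase.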